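A: The forecaster could see the structures, the bonds that change and what was asked, and it could see no number from the calculation. The reaction it had in front of it was this: `[O-:5][C@]([C@@H](S)Cc1ccc(OCc2nc3c(n2C)cc(OC)cc3)cc1)(OCC(F)(F)F)[NH+:9]1CCCC1.c1c[c:6]([nH:2]cc1)=[O:1]>>FC(F)(F)CO[C@@]([C@H](Cc1ccc(OCc2n(c3c(ccc(c3)OC)n2)C)cc1)S)([OH:5])[N:9]1CCCC1.[n:2]1cccc[c:6]1[OH:1]`

B: What can anyone read off that drawing?

A: In the substrate, O5 carries a negative formal charge. N9 sits in the pyrrolidine ring, bears H9 and carries a positive formal charge. The carbon that bears O5 also bears N9 and the trifluoroethoxy oxygen. In the pyridone, N2 bears H2 and C6 bears O1. As drawn, O5-H2 and H9-O1 form, while N9-H9 and N2-H2 break.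

A: The drawing shows a proton relay through 2-pyridone which converts a zwitterionic tetrahedral adduct into the neutral one.

B: What did the forecaster make of the energy?

A: The forecaster reasoned that the adjacent positive and negative centres would be very unstable. It argued that removing them should release far more energy than converting the pyridone to its hydroxy tautomer would cost. It concluded that the step should be strongly downhill. The forecaster expected a preorganised ring to give such a step a small barrier. It assumed that zero-point and thermal corrections would shrink that barrier further.

B: And the two forming bonds?

A: The forecaster judged O5 to be the strongest base present. It reasoned that O5 would strip H2 first, and that H2 would sit slightly past the midpoint, closer to O5. The forecaster expected H9 to stay nearer N9, with a long contact to O1. It thought H9 would only be driven once the pyridone had gained anionic character at O1.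

B: Now the calculation.

A: Behind geometries and energies stands OrbMol v2, which is a neural network potential. Energies are gas-phase free energy (low modes after Grimme, at 298 K and 1 atm), measured from the minimum at the start of the path, unless noted; in that minimum the molecules form one complex. Between the two sides of the step stands a -0.8 kcal/mol reaction energy between the path's two minima, where the products remain together as one complex. At this level, and between these minima, the step is less downhill than the forecaster expected. The step itself has a barrier of 1.9 kcal/mol. The blind forecast of 3.0 kcal/mol for the barrier lay 1.1 kcal/mol too high. The path was followed from a single starting conformer.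

B: Take the bonds that break. How long are N9-H9 and N2-H2?

A: The computation yields an N9-H9 separation of 1.05 Å at the start of the path and N2-H2 measuring 1.05 Å at the reactant end of the path. N2-H2 at the transition state, 1.36 Å, is longer than N9-H9, 1.13 Å. GFN2-xTB supplied the bond orders, of Wiberg's kind. The two breaking bonds show an N9-H9 bond order of 0.64 at the saddle point and an N2-H2 bond order of 0.36.

B: And the bonds that form?

A: They show an O5-H2 bond order of 0.51 and an H9-O1 bond order of 0.25. The bond from C6 to O1 has an O1-C6 bond order of 1.35. The same geometry has O5-H2 at 1.15 Å at the saddle point. The forecast of 1.15 Å for O5-H2 turned out right to the printed digit. The neutral adduct has O5-H2 measuring 1.00 Å at the path's end.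

B: That leaves H9-O1.

A: The other product has H9-O1 of length 1.00 Å at the path's product end. The optimised saddle structure has H9-O1 of length 1.41 Å in the transition structure. The guess of 1.45 Å for H9-O1 was 0.04 Å too long. The potential approximates ωB97M-V in def2-TZVPD. To match DFT on steps of this kind, the energy of the saddle point was lowered by three tenths of a kcal/mol.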